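In `Cl/[CH:4]=[CH:5]/[CH:3]=[CH2:7].C[C:2](C=O)=[CH2:9]>>C[C@:2]1(C=O)[C@H:4](Cl)[CH:5]=[CH:3][CH2:7][CH2:9]1`, a chlorine atom sits on C4, which is joined by a double bond to C5, and C7 at the far end of that diene is a methylene carbon. C2 bears a methyl group and a formyl group, and its double bond runs to the methylene carbon C9. As drawn, from left to right, this step is a Diels-Alder reaction. C7-C9 and C4-C2 form as new bonds, C3-C5 rises to a double bond, and C5-C4, C7-C3 and C9-C2 drop to single bonds. The product holds a six-membered ring. The transition state is exo, with the formyl group s-cis to the C9-C2 double bond, and its reacting atoms form a ring of six atoms.

The forecaster reasoned that the aldehyde group should make this partner a good acceptor and that chlorine should be a weak donor. The forecaster thought that the drawn pairing joins the two most substituted ends, with the methyl group on C2 in the way of the approach. It expected the barrier to be somewhat above that of an unsubstituted diene adding to a simple enal. The forecaster reasoned that trading two pi bonds for two new single bonds should make the step strongly downhill. It expected the quaternary carbon beside the chlorine-bearing carbon and the lost conjugation of the chlorine to trim that release slightly.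

What follows is electronic energy at ωB97M-V/def2-TZVP on geometries from B3LYP-D3(BJ)/def2-SVP in the gas phase, with each barrier counted from the separated molecules, wherever nothing else is named. The calculation places the saddle point at a barrier of 19.1 kcal/mol at ωB97M-V/def2-TZVP//B3LYP-D3(BJ)/def2-SVP in the gas phase, in electronic energy, above the separated molecules. On the height of the climb, the blind forecast of 24.0 kcal/mol for the barrier in electronic energy above the separated molecules at ωB97M-V/def2-TZVP//B3LYP-D3(BJ)/def2-SVP in the gas phase turned out 4.9 kcal/mol too high. Zero-point energy comes in next, with a barrier of 20.9 kcal/mol at ωB97M-V/def2-TZVP//B3LYP-D3(BJ)/def2-SVP in the gas phase, in electronic energy with zero-point energy, above the separated molecules. For enthalpy the computed value is a barrier of 20.1 kcal/mol at ωB97M-V/def2-TZVP//B3LYP-D3(BJ)/def2-SVP in the gas phase, in enthalpy, above the separated molecules. Free energy then brings a barrier of 34.1 kcal/mol at ωB97M-V/def2-TZVP//B3LYP-D3(BJ)/def2-SVP in the gas phase, in free energy (harmonic, 1 atm), above the separated molecules. The treatment of low modes after Grimme gives each vibration an entropy between that of a harmonic oscillator and that of a free rotor, closer to the rotor the softer the vibration, and leaves zero-point energy and enthalpy harmonic. This treatment yields a barrier of 34.6 kcal/mol at ωB97M-V/def2-TZVP//B3LYP-D3(BJ)/def2-SVP in the gas phase, in free energy (low modes after Grimme, 1 atm), above the separated molecules. A change of standard state gives a barrier of 32.7 kcal/mol at ωB97M-V/def2-TZVP//B3LYP-D3(BJ)/def2-SVP in the gas phase, in free energy (low modes after Grimme, 1 M), above the separated molecules.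

The other starting point is the complex that the partners form. From there the calculation has a barrier of 18.8 kcal/mol at ωB97M-V/def2-TZVP//B3LYP-D3(BJ)/def2-SVP in the gas phase, in electronic energy, above the complex of the two partners. The corresponding free-energy value is a barrier of 21.8 kcal/mol at ωB97M-V/def2-TZVP//B3LYP-D3(BJ)/def2-SVP in the gas phase, in free energy (low modes after Grimme, 1 atm), above the complex of the two partners. Counted from the complex of the two partners the barrier in electronic energy at B3LYP-D3(BJ)/def2-SVP in the gas phase is 2.0 kcal/mol higher than counted from the separated molecules. Keep basis-set superposition in mind: with a double-zeta basis, partners that sit close use each other's basis functions, so the complex and the saddle point both come out a few kcal/mol too low relative to the separated molecules.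

The step ends in the product with a -43.3 kcal/mol reaction energy at ωB97M-V/def2-TZVP//B3LYP-D3(BJ)/def2-SVP in the gas phase, in electronic energy, between the separate, relaxed molecules of the two sides. The blind forecast of -34.0 kcal/mol for the reaction energy in electronic energy between the separate, relaxed molecules of the two sides at ωB97M-V/def2-TZVP//B3LYP-D3(BJ)/def2-SVP in the gas phase turned out 9.3 kcal/mol too high. The path has a -36.8 kcal/mol reaction energy at ωB97M-V/def2-TZVP//B3LYP-D3(BJ)/def2-SVP in the gas phase, in electronic energy, between the minima at the two ends of the path. The geometry method gives a -32.7 kcal/mol reaction energy at B3LYP-D3(BJ)/def2-SVP in the gas phase, in electronic energy, between the minima at the two ends of the path.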